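In `CC(=O)[C:9]#[N+:8][N-:6]C` an acetyl group stands on C9 and a methyl group on N6, and in `[CH2:4]=[O:7]` C4 bears two hydrogens besides O7. The product side is `CC(=O)[C:9]1=[N:8][N:6](C)[CH2:4][O:7]1`. The step drawn here, read from left to right, is a 1,3-dipolar cycloaddition of a nitrile imine to a carbonyl group. The first molecule is an open chain with C9 triply bonded to N8, a formal positive charge on N8 and a formal negative charge on N6. Its partner is formaldehyde, with C4 doubly bonded to O7. The product is one uncharged molecule with a five-membered ring of C9, N8, N6, C4 and O7. Two bonds form: C9-O7 joins the carbon of the chain to the carbonyl oxygen, and N6-C4 joins the methyl-bearing nitrogen to the methylene carbon. No bond is lost outright. C9-N8 drops to a double bond, and O7-C4 drops to a single bond. The formal charges on N8 and N6 are gone on the product side. One set of geometries, optimised at B3LYP-D3(BJ)/def2-SVP, serves both levels; the comparison is of electronic energies in the gas phase; a reaction energy is the difference between the separate, relaxed molecules of the two sides. This step's reaction energy is -58.8 kcal/mol at M06-2X/def2-TZVP and -60.4 kcal/mol at ωB97M-V/def2-TZVP; that is a shift of -1.6 kcal/mol. For this class (67 counted steps), the median shift is -2.0 kcal/mol, with eight of ten between -2.9 kcal/mol and -1.3 kcal/mol; this step is among those counted and lies inside that span. As to a further step of the class, its reaction energy at M06-2X/def2-TZVP less 2.0 kcal/mol stands for the one at ωB97M-V/def2-TZVP, give or take 0.9 kcal/mol (how far that span reaches from its median); it is the shift's spread that the margin measures: how near either level comes to the true value is another matter. Applied to this step, the rule turns -58.8 kcal/mol into -60.8 kcal/mol (less 2.0 kcal/mol), where ωB97M-V/def2-TZVP gives -60.4 kcal/mol, 0.4 kcal/mol away, inside the margin.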